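`[CH2:7]=[N+:5]=[N-:9].CCS(=O)(=O)[C:2]#[N:8]>>CCS(=O)(=O)[C:2]1=[N:8][N:9]=[N:5][CH2:7]1`

`C[CH:7]=[N+:5]=[N-:9].CCS(=O)(=O)[C:2]#[N:8]>>CCS(=O)(=O)[C:2]1=[N:8][N:9]=[N:5][C@H:7]1C`

As drawn, from left to right, either reaction is a 1,3-dipolar cycloaddition of a diazo compound to a cyano group.

Same in both reactions: the partner is ethyl sulfonyl cyanide, whose sulfur carries an ethyl group, two oxygens and the cyano group, with C2 triple-bonded to N8. The other molecule is a diazo compound, the chain C7, N5, N9, with a formal plus charge on N5 and a formal minus charge on N9. In the hydrogen member it is diazomethane, and C7 carries two hydrogens. In the methyl member it is diazoethane, and C7 carries one hydrogen and a methyl group. That methyl group, in place of a hydrogen, is the one change, and it sits directly on a reacting atom. The bond changes are the same for both members: two bonds form, C7-C2 and N9-N8, and none breaks as drawn. C7-N5 drops to a single bond, and C2-N8 goes from triple to double. Each product has a ring of five atoms, C2, N8, N9, N5 and C7, with C2-N8 and N5-N9 as its double bonds. The sulfonyl group stays on C2, outside the ring. C7 is the saturated ring carbon: a methylene in the hydrogen member, and in the methyl member a stereocentre drawn as one configuration, bearing hydrogen and methyl.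

The geometries come from B3LYP-D3(BJ)/def2-SVP for both levels; the zero of both barriers is the separated molecules; every barrier below is an electronic energy in the gas phase; at 1.0 kcal/mol or less a gap counts as too close to call.

The barriers at M06-2X/def2-TZVP are 5.0 kcal/mol for the hydrogen member and 2.4 kcal/mol for the methyl member: the methyl member has the lower barrier, by 2.6 kcal/mol.

The hydrogen member's barrier stands at 5.1 kcal/mol and the methyl member's at 2.3 kcal/mol at ωB97M-V/def2-TZVP; the methyl member's is the lower by 2.8 kcal/mol.

The barriers move by +0.1 kcal/mol for the hydrogen member and by -0.1 kcal/mol for the methyl member between M06-2X/def2-TZVP and ωB97M-V/def2-TZVP; the gap between the two, counted as the methyl member's barrier less the hydrogen member's, changes from -2.6 kcal/mol to -2.8 kcal/mol, by 0.2 kcal/mol.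

Across 47 counted pairs of 39 reactions in this class, a single barrier moves by a median of 1.3 kcal/mol, the gap of a pair by a median of 0.4 kcal/mol, signs left aside; eight of ten gaps stay within 1.2 kcal/mol; of the 37 pairs whose gap is called at M06-2X/def2-TZVP, the order at ωB97M-V/def2-TZVP is the same in 35, the reverse in none and too close to call in 2; this pair is among those counted.

When a further pair of the class is taken up, take the gap at M06-2X/def2-TZVP as the estimate of the gap at ωB97M-V/def2-TZVP, usually to within 1.2 kcal/mol; the barriers themselves move at least twice as far: 1.3 kcal/mol in the median against 0.4 kcal/mol; the 1.2 kcal/mol comes from the spread of the gaps' moves and says nothing of the error of either level.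

Worked on this pair: a move of 0.2 kcal/mol, within the allowance of 1.2 kcal/mol; the order of the two holds, with the methyl member the lower at M06-2X/def2-TZVP as at ωB97M-V/def2-TZVP.

How often such an estimate holds was counted on some computed cases of the class; for further cases it may hold less often.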